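The step as drawn is `CC(=O)Oc1ccc[c:8]([N:3]=[N+:9]=[N-:1])[n:6]1>>CC(=O)Oc1ccc[c:8]2[n:3][n:9][n:1][n:6]12`. The step drawn here, read from left to right, is an azide-tetrazole ring closure. The reactant `CC(=O)Oc1ccc[c:8]([N:3]=[N+:9]=[N-:1])[n:6]1` is a six-membered pyridine ring with two substituents, one on each carbon next to the ring nitrogen N6. C8 bears the azide group, a chain of three nitrogen atoms running N3, N9, N1. The other carbon next to N6 bears an acetoxy group, joined to the ring through its ester oxygen. In the chain, N3 is the atom bonded to C8, the central N9 carries the formal positive charge, and the terminal N1 carries the formal negative charge. N6 has two ring neighbours in the reactant and no substituent. The product `CC(=O)Oc1ccc[c:8]2[n:3][n:9][n:1][n:6]12` is a fused bicycle of nine ring atoms with no formal charge as drawn. Its five-membered ring consists of C8, N3, N9, N1 and N6, four nitrogen atoms and one carbon, and it shares the C8-N6 bond with the six-membered ring. The one new bond is N6-N1, and no bond is lost. N6 now has three neighbours: C8, N1 and the carbon bearing the acetoxy group. C8-N3 gains double-bond character. Each reaction energy is taken between the reactant and the product, each at its lowest located minimum; all energies are electronic energies in the gas phase; both levels are run on one set of geometries, from B3LYP-D3(BJ)/def2-SVP. From B3LYP/def2-SVP to B3LYP-D3(BJ)/def2-SVP this step's reaction energy goes from 7.5 kcal/mol to 5.9 kcal/mol: a shift of -1.6 kcal/mol. Over 401 counted steps of this class, shifts run from -1.2 kcal/mol to -0.3 kcal/mol in eight cases of ten, with a median of -0.8 kcal/mol; among those counted, this step lies under that span. On a further step of the class, its reaction energy at B3LYP/def2-SVP less 0.8 kcal/mol stands for the one at B3LYP-D3(BJ)/def2-SVP, with a margin of 0.5 kcal/mol, that span's farthest reach from its median; it is the shift's spread that the margin measures: how near either level comes to the true value is another matter. Worked on this step, 7.5 kcal/mol less 0.8 kcal/mol makes 6.7 kcal/mol; the value computed at B3LYP-D3(BJ)/def2-SVP is 5.9 kcal/mol, 0.8 kcal/mol away, outside the margin.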